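Only the structures, the bonds that change, the level and the medium lay open to the forecaster; no number of the calculation did. The step as drawn is `C[C:7](C)([C:3](=[O:5])[O-:9])[C:6](C1CCC1)=[O:1]>>C[C:7](C)=[C:6](C1CCC1)[O-:1].[C:3](=[O:5])=[O:9]`. As drawn, from left to right, this step is a loss of carbon dioxide from a beta-keto carboxylate. C7 is a quaternary carbon, bonded to two methyl groups, to the carboxylate carbon C3 and to the ketone carbon C6. C6 also bears a ring of four carbon atoms, which the drawing leaves untouched. The negative charge of the reactant is drawn on O9. On going to the right, C3-C7 breaks and O9-C3 rises to a double bond. C3, O5 and O9 leave as carbon dioxide. C7-C6 rises to a double bond and C6-O1 drops to a single bond, and the negative charge of the enolate is drawn on O1.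

The forecaster reasoned that the electron pair left on C7 should flow into the ketone. The forecaster mistakenly pictured that charge spread over C6 and O1; in the enolate it is shared between C7 and O1. The forecaster thought that the surrounding medium should stabilise reactant and product comparably. It concluded that the ease of breaking C3-C7 should govern the barrier. The forecaster expected a barrier below that of a simple alkyl carboxylate, and it reasoned that some climb should remain because the carboxylate oxygens would have to give up their share of the charge before the carbonyl could take it up. Charge would have to move into the ketone as the bond lengthened, and the forecaster concluded that the transition state should be central. The forecaster expected C3-C7 to be stretched past a normal single bond there, with the enolate still incomplete. The forecaster pictured the carbon dioxide fragment approaching a straight line at that point.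

How high is the climb? For the energies, unless something else is named, an energy here is an electronic energy at ωB97M-V/def2-TZVP on geometries from B3LYP-D3(BJ)/ma-def2-SVP (with p functions on hydrogen) in a conductor-like polarizable continuum model of water and a barrier is counted from the reactant at its lowest located minimum; the geometries were optimised in that medium too. The calculation gives a barrier of 29.0 kcal/mol at ωB97M-V/def2-TZVP//B3LYP-D3(BJ)/ma-def2-SVP (with p functions on hydrogen) in a conductor-like polarizable continuum model of water, in electronic energy, above the reactant at its lowest located minimum. The blind forecast of 24.0 kcal/mol for the barrier in electronic energy above the reactant at its lowest located minimum at ωB97M-V/def2-TZVP//B3LYP-D3(BJ)/ma-def2-SVP (with p functions on hydrogen) in a conductor-like polarizable continuum model of water was 5.0 kcal/mol too low. The step as a whole comes with a 32.6 kcal/mol reaction energy at ωB97M-V/def2-TZVP//B3LYP-D3(BJ)/ma-def2-SVP (with p functions on hydrogen) in a conductor-like polarizable continuum model of water, in electronic energy, between the separate, relaxed molecules of the two sides.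

How far apart are the two carbons at the top of the climb? The optimised structures have C3-C7 measuring 1.57 Å at the reactant end of the path and C3-C7 measuring 2.82 Å at the transition state. The forecast of 2.15 Å for C3-C7 was 0.67 Å too short.

The electronic structure along the way comes next, and charges are IAO charges and bond orders are Wiberg bond orders in the IAO basis, at B3LYP-D3(BJ)/ma-def2-SVP (with p functions on hydrogen). The carbon that leaves has a charge of 0.51 e on C3 at the reactant end of the path and a charge of 0.69 e on C3 at the transition state. Its partner in the reactant has a charge of -0.06 e on C7 at the reactant end of the path and a charge of -0.18 e on C7 at the transition state. The saddle point carries a bond order of 0.06 for C3-C7, and C3-C7 has covered 98% of the way to its product bond order. In the leaving fragment the calculation shows a bond order of 1.89 for O9-C3 and a bond order of 1.89 for C3-O5. The enolate part of the same structure has a bond order of 1.53 for C7-C6 and a bond order of 1.31 for C6-O1. The blind forecast that the transition state would be central does not hold: this is a late transition state.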